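Take this step with me and keep your eye on the labels: `C[N+:5](=[CH2:3])[CH-:4][C:10](C(=O)C(F)(F)F)=[C:6](C)[CH3:9]>>C[N:5]([CH3:3])/[CH:4]=[C:10](/C(=O)C(F)(F)F)[C:6](C)=[CH2:9]`

One bond has to be made and one has to be broken: H9-C3 forms and H9-C9 breaks. Where does the hydrogen start? On C9, a methyl carbon attached to C6. Where does it land? On C3, the methylene end attached to N5. Now walk along the chain that links those two carbons: C9, C6, C10, C4, N5, C3, which makes six atoms. Compare the two drawings along that chain. C9-C6 rises to a double bond, C10-C4 rises to a double bond, C6-C10 drops to a single bond, and N5-C3 drops to a single bond. What happens to the formal charges? The reactant has a plus on N5 and a minus on C4, and the product as drawn carries neither.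

The step drawn here, read from left to right, is a [1,6] shift of hydrogen from a methyl group, cis to the dipole on the far carbon of the vinyl group, to the methylene end of a vinyl azomethine ylide, giving an N-methyl-1-aminodiene.

The calculation located the saddle point and the minima on both sides at B3LYP-D3(BJ)/def2-SVP, in the gas phase. Every other level you meet in this case is a single point on those geometries. So two questions are open. How high does the saddle point stand above the reactant, and what happens to that number when you change the level?

One convention comes before any number: what follows is electronic energy at B3LYP-D3(BJ)/def2-SVP in the gas phase, with each barrier counted from the reactant at its lowest located minimum, wherever nothing else is named.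

Take the shifts before the barriers. Begin with the dispersion term: at B3LYP-D3(BJ)/def2-SVP, in electronic energy, the D3(BJ) dispersion term moves the barrier, counted from the reactant at its lowest located minimum, by 0.2 kcal/mol: the two values count as about the same. The next single point uses a different functional and a different basis set. Going from B3LYP-D3(BJ)/def2-SVP to M06-2X/def2-TZVP//B3LYP-D3(BJ)/def2-SVP, in electronic energy in the gas phase, raises the barrier, counted from the reactant at its lowest located minimum, by 2.2 kcal/mol.

Now you can read the barriers themselves. The barrier in electronic energy above the reactant at its lowest located minimum in the gas phase, always with the saddle point and the minima on both sides as optimised at B3LYP-D3(BJ)/def2-SVP, comes to 2.2 kcal/mol at B3LYP-D3(BJ)/def2-SVP, 2.4 kcal/mol at B3LYP/def2-SVP and 4.4 kcal/mol at M06-2X/def2-TZVP.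

What about the far end of the path, the product set against the reactant?

The level of the geometries gives a -29.4 kcal/mol reaction energy between the reactant and the product, each at its lowest located minimum, in electronic energy at B3LYP-D3(BJ)/def2-SVP in the gas phase. The single points give a -29.8 kcal/mol reaction energy between the reactant and the product, each at its lowest located minimum, in electronic energy at B3LYP/def2-SVP//B3LYP-D3(BJ)/def2-SVP in the gas phase, and then a -31.5 kcal/mol reaction energy between the reactant and the product, each at its lowest located minimum, in electronic energy at M06-2X/def2-TZVP//B3LYP-D3(BJ)/def2-SVP in the gas phase.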